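How high is the barrier of the step `C1CC1[N+:6](=[CH2:7])[O-:3].C/[CH:1]=[CH:5]/C>>C[C@@H:1]1[CH2:7][N:6](C2CC2)[O:3][C@H:5]1C`, and on what does that figure depend?

On the left, N6 bears a formal positive charge and a cyclopropyl group, O3 bears a formal negative charge, and C7 is an unsubstituted methylene end double-bonded to N6. The alkene carbons C1 and C5 each carry one methyl group, and the two methyl groups stand trans across the double bond. The step drawn here, read from left to right, is a 1,3-dipolar cycloaddition of a nitrone to an alkene. The new bonds are C7-C1 and O3-C5. C7-N6 drops to a single bond, and C1-C5 drops to a single bond. The product holds a ring of five atoms.

The forecaster reasoned that the nitrone would add in one concerted step through a cyclic array of six electrons. It thought that neither partner carried a large polarization, which is true of the alkene but mistaken for the strongly polar nitrone. It expected the methyl group on each alkene carbon to nudge the barrier upward. For the overall change, the forecaster argued that two pi bonds would give way to two new sigma bonds. It expected the charge separation of the nitrone to vanish and the step to be exothermic. It also expected the methyl groups to take back a part of that energy through contact in the ring.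

Now the energies. Unless the sentence names something else, read every energy as electronic energy at ωB97M-V/def2-TZVP on geometries from B3LYP-D3(BJ)/def2-SVP in the gas phase and every barrier as measured from the separated molecules. The calculation gives a 14.3 kcal/mol barrier above the separated molecules, in electronic energy at ωB97M-V/def2-TZVP//B3LYP-D3(BJ)/def2-SVP in the gas phase. The blind forecast of 13.0 kcal/mol for the barrier in electronic energy above the separated molecules at ωB97M-V/def2-TZVP//B3LYP-D3(BJ)/def2-SVP in the gas phase proved 1.3 kcal/mol too low, which counts as a hit.

The same saddle point can be counted in other kinds of energy. Zero-point energy brings the count to a 15.9 kcal/mol barrier above the separated molecules, in electronic energy with zero-point energy at ωB97M-V/def2-TZVP//B3LYP-D3(BJ)/def2-SVP in the gas phase. Enthalpy gives a 15.2 kcal/mol barrier above the separated molecules, in enthalpy at ωB97M-V/def2-TZVP//B3LYP-D3(BJ)/def2-SVP in the gas phase. The free energy of activation is the difference in free energy between the transition state and the chosen starting point, the quantity that enters the rate constant of transition state theory. The first value on that scale is a 28.2 kcal/mol barrier above the separated molecules, in free energy (harmonic, 1 atm) at ωB97M-V/def2-TZVP//B3LYP-D3(BJ)/def2-SVP in the gas phase. The treatment of the low modes changes this to a 28.5 kcal/mol barrier above the separated molecules, in free energy (low modes after Grimme, 1 atm) at ωB97M-V/def2-TZVP//B3LYP-D3(BJ)/def2-SVP in the gas phase. Changing the standard state leads to a 26.6 kcal/mol barrier above the separated molecules, in free energy (low modes after Grimme, 1 M) at ωB97M-V/def2-TZVP//B3LYP-D3(BJ)/def2-SVP in the gas phase, with a 26.3 kcal/mol barrier above the separated molecules, in free energy (harmonic, 1 M) at ωB97M-V/def2-TZVP//B3LYP-D3(BJ)/def2-SVP in the gas phase as its harmonic counterpart.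

All these counts start from the separated molecules. The other zero is the complex that the two partners form at the reactant end of the path. From this zero the calculation arrives at a 19.0 kcal/mol barrier above the complex of the two partners, in electronic energy at ωB97M-V/def2-TZVP//B3LYP-D3(BJ)/def2-SVP in the gas phase. For the free energy, the same zero yields a 21.3 kcal/mol barrier above the complex of the two partners, in free energy (low modes after Grimme, 1 M) at ωB97M-V/def2-TZVP//B3LYP-D3(BJ)/def2-SVP in the gas phase.

Last comes where the step leads. The path has a -26.2 kcal/mol reaction energy between the minima at the two ends of the path, in electronic energy at ωB97M-V/def2-TZVP//B3LYP-D3(BJ)/def2-SVP in the gas phase. The geometry method gives a -20.7 kcal/mol reaction energy between the minima at the two ends of the path, in electronic energy at B3LYP-D3(BJ)/def2-SVP in the gas phase. The two sides show a -36.3 kcal/mol reaction energy between the separate, relaxed molecules of the two sides, in electronic energy at ωB97M-V/def2-TZVP//B3LYP-D3(BJ)/def2-SVP in the gas phase. The blind forecast of -31.0 kcal/mol for the reaction energy in electronic energy between the separate, relaxed molecules of the two sides at ωB97M-V/def2-TZVP//B3LYP-D3(BJ)/def2-SVP in the gas phase proved 5.3 kcal/mol too high.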